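`C[C@H:2]1[CH:7]=[C:8](c2ccc([N+](=O)[O-])cc2)[CH2:5][C:9]1=[O:4]>>C/[CH:2]=[CH:7]/[C:8](c1ccc([N+](=O)[O-])cc1)=[CH2:5].[C-:9]#[O+:4]`

`C[C@@H:2]1[CH:7]=[C:8](C(F)(F)F)[CH2:5][C:9]1=[O:4]>>C/[CH:2]=[CH:7]/[C:8](C(F)(F)F)=[CH2:5].[C-:9]#[O+:4]`

As drawn, from left to right, either reaction is a cheletropic loss of carbon monoxide from a cyclic ketone to a diene.

Both reactions start from a five-membered cyclic ketone with the same ring atoms: C2, C7, C8, C5 and C9. C9 is the carbonyl carbon, doubly bonded to O4, and its two ring neighbours are C2, which carries a methyl group and one hydrogen, and C5, a ring methylene. C7 and C8 are joined by the one carbon-carbon double bond of the ring, with C7 bonded to C2 and C8 bonded to C5. In each reaction C2-C9 and C5-C9 break, which releases C9 and O4 as carbon monoxide, and no bond forms between atoms that were unbonded in the ketone. The other four ring carbons remain as an open chain: C2-C7 rises to a double bond, C8-C5 rises to a double bond, and C7-C8 drops to a single bond. C9-O4, drawn double in the ketone, is drawn triple in carbon monoxide. The organic product is a conjugated diene with a methyl group on C2 and a methylene end at C5. The one group that is changed sits on C8: the 4-nitrophenyl member has there a benzene ring bearing a nitro group opposite the point of attachment, the trifluoromethyl member a carbon bearing three fluorine atoms. C8 belongs to neither breaking bond; it is an end of C7-C8 and C8-C5, and its neighbour C5 is an end of C5-C9.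

The zero of both barriers is the reactant at its lowest located minimum; no structure is optimised anew for the other kind of energy: geometries and harmonic frequencies are those of B3LYP-D3(BJ)/def2-SVP; a gap is called only where it is larger than 1.0 kcal/mol; the level B3LYP-D3(BJ)/def2-SVP and the gas phase hold for every barrier here; a free energy here means 298.15 K and an ideal gas at 1 atm for every molecule. The barriers in electronic energy are 52.4 kcal/mol for the 4-nitrophenyl member and 51.5 kcal/mol for the trifluoromethyl member, a gap of 0.9 kcal/mol: too close to call. For the 4-nitrophenyl member the barrier in free energy is 49.4 kcal/mol, for the trifluoromethyl member it is 46.9 kcal/mol; the trifluoromethyl member's is the lower by 2.5 kcal/mol. The change from electronic energy to free energy moves the 4-nitrophenyl member's barrier by -3.0 kcal/mol and the trifluoromethyl member's by -4.6 kcal/mol; with its sign, as the trifluoromethyl member's barrier less the 4-nitrophenyl member's, the gap reads -0.9 kcal/mol and then -2.5 kcal/mol: a move of 1.6 kcal/mol. For the 320 pairs counted in this class, which 264 reactions make up, barriers move by 3.0 kcal/mol in the median, gaps by 0.3 kcal/mol, each taken without its sign; in eight of ten pairs the gap moves by 0.8 kcal/mol at most; where the gap is called in electronic energy, in 131 pairs, the order holds in free energy in 111, turns in none and is too close to call in 20; this pair is among those counted. As for a further pair of this class, what the gap is in electronic energy serves as the estimate in free energy, and 0.8 kcal/mol is what eight of ten keep within; the barriers themselves move at least twice as far: 3.0 kcal/mol in the median against 0.3 kcal/mol; these numbers are on the change of the kind of energy alone, not on how true the harmonic treatment is. This pair's gap moves by 1.6 kcal/mol, beyond the 0.8 kcal/mol that eight of ten keep; the order of the two is too close to call in electronic energy and called in free energy, with the trifluoromethyl member the lower.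

How often such an estimate holds was counted on some computed cases of the class; for further cases it may hold less often.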